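The step `C[C@:8]1(C2CCC2)[CH:7]=[CH:1][CH2:4][S:5]1(=O)=O>>C/[C:8](C1CCC1)=[CH:7]\[CH:1]=[CH2:4].O=[S:5]=O` starts from a five-membered ring that holds one sulfur atom, S5, and four carbon atoms. S5 carries two doubly bonded oxygen atoms and has two ring neighbours, C8 and C4. C4 is a methylene carbon: besides its two hydrogens, it is bonded to C1 and S5. C8 is a stereocentre that bears a methyl group and a cyclobutyl group beside its bonds to S5 and C7. Between these two carbons lie C7 and C1, each with one hydrogen, joined by the one carbon-carbon double bond of the ring. The two carbon-sulfur bonds differ as drawn: C8-S5 ends at a carbon with three carbon neighbours, C4-S5 at a carbon with one. The right-hand side of the reaction says what has to happen. C8-S5 breaks and C4-S5 breaks, both in the same step, and S5 departs with its two oxygen atoms as `O=[S:5]=O`. The four carbons stay linked in the order C8, C7, C1, C4 and open into the diene `[CH2:4]=[CH:1]/[CH:7]=[C:8](\C)C1CCC1`. C8-C7 rises to a double bond, C1-C4 rises to a double bond and C7-C1 drops to a single bond. No hydrogen changes its carbon, and the methyl group and the four-membered ring of the cyclobutyl group stay on C8. In the product C8 is a doubly bonded carbon and no longer a stereocentre, and C4 is the methylene end of the chain. The question left is how high the barrier of this step is. Energies are electronic, at B3LYP-D3(BJ)/def2-SVP; the barrier is counted from the minimum at the reactant end of the path; each number in a solvent rests on single points at the gas-phase geometries and is set against the gas phase; 0.5 kcal/mol or less counts as about the same. The calculation gives a barrier of 19.9 kcal/mol in the gas phase for this step. The conductor-like model raises the barrier by 0.6 kcal/mol in acetonitrile and raises it by 0.4 kcal/mol in toluene: the second counts as about the same as in the gas phase. SMD raises the barrier by 0.6 kcal/mol in acetonitrile and raises it by 0.2 kcal/mol in toluene: the second counts as about the same as in the gas phase. Which of the two continuum models is used, the conductor-like one or SMD, moves the barrier by no more than 0.5 kcal/mol for either solvent. Charges are IAO charges. The labelled atoms are the ring carbons C8, C7, C1 and C4 and the sulfur atom S5; at them C8-S5 and C4-S5 break, C8-C7 rises to a double bond, C1-C4 rises to a double bond and C7-C1 drops to a single bond. The labelled atoms bear 0.59 e less charge, whatever its sign, at the transition state than at the reactant end of the path. Take 100 steps computed alike whose labelled atoms bear over 0.10 e less charge, signs aside, at the transition state: acetonitrile in the conductor-like model lowers the barrier in 31 of them, leaves it about the same in 36 and raises it in 33; this step is among the 33 with the higher barrier; in SMD acetonitrile raises this step's barrier. On the same geometries the more reliable ωB97M-V/def2-TZVP gives this step a gas-phase barrier of 33.4 kcal/mol.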